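The bonds to make in `C[C:9]#[N+:3][CH2-:2].C[C:6]#[C:4]c1ccc(F)cc1>>C[C:9]1=[N:3][CH2:2][C:4](c2ccc(F)cc2)=[C:6]1C` are C9-C6 and C2-C4, and no bond is broken outright. The step drawn here, read from left to right, is a 1,3-dipolar cycloaddition of a nitrile ylide to an alkyne. The nitrile ylide `[CH2-:2][N+:3]#[C:9]C` offers a chain of three reacting atoms. C9 carries a methyl group and is triple-bonded to N3, which bears the formal positive charge. N3 is singly bonded to C2, a methylene end with the formal negative charge. The alkyne `C[C:6]#[C:4]c1ccc(F)cc1` has two different ends: C6 carries a methyl group, and C4 carries a para-fluorophenyl group. The pairing as drawn joins C9 to C6 and the methylene end C2 to the aryl-bearing C4. C6-C4 goes from a triple bond to a double bond. The product `C[C:9]1=[N:3][CH2:2][C:4](c2ccc(F)cc2)=[C:6]1C` has no formal charges and holds a new five-membered ring of C9, N3, C2, C4 and C6, with a double bond between C9 and N3. Barriers from the separated molecules, in electronic energy, in the gas phase, on geometries optimised at B3LYP-D3(BJ)/def2-SVP. This step's barrier is 10.4 kcal/mol at M06-2X/def2-TZVP and 10.0 kcal/mol at ωB97M-V/def2-TZVP: it moves by -0.4 kcal/mol. Eight of ten of the 143 steps of its class computed alike show a move between -0.7 kcal/mol and 0.0 kcal/mol, with a median of -0.4 kcal/mol: this step lies inside that span. A small median move, -0.4 kcal/mol: the allowance is what to mind; for a next step of this class computed alike, add the class's median to its barrier at M06-2X/def2-TZVP and allow 0.4 kcal/mol either way for the barrier at ωB97M-V/def2-TZVP: it held in eight of ten or more of these steps. Left as it stands, this step's 10.4 kcal/mol at M06-2X/def2-TZVP lies 0.4 kcal/mol from its barrier at ωB97M-V/def2-TZVP; the class's median added gives a sum of 10.0 kcal/mol, 0.0 kcal/mol away: within the allowance. The 143 steps counted include this step.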